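`C1CCC(/[CH:2]=[CH:5]\[CH2:9][O:1][C:7]#[N:6])C1`

What happens to the barrier of this shift when the cyclopentyl group on C2 is exchanged for an isopropoxy group?

Let us begin with what the drawing tells us. The cyclopentyl member is `C1CCC(/[CH:2]=[CH:5]\[CH2:9][O:1][C:7]#[N:6])C1>>C1CCC([C@@H:2]([N:6]=[C:7]=[O:1])[CH:5]=[CH2:9])C1`, and the isopropoxy member starts from `CC(C)O/[CH:2]=[CH:5]\[CH2:9][O:1][C:7]#[N:6]`. In both, C2 and C5 carry the carbon-carbon double bond. C9 is the methylene carbon attached to C5, and it holds O1, which in turn carries the cyano group. In this step N6-C2 forms and O1-C9 breaks, and the reacting atoms form a ring of six atoms at the transition state. The group that varies sits directly on C2, an atom that gains a bond. In one member C2 is attached to a carbon of the cyclopentyl ring, and in the other to the oxygen of the isopropoxy group.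

Now for what one might predict from these structures. The forecaster reasoned that the bond at C9 would loosen first and that C2 would take on positive character. The forecaster thought a cyclopentyl group would help that carbon only a little. It reasoned that a lone pair on the isopropoxy oxygen would feed straight into C2, and that this would be a far stronger help. It also expected the conjugation of that oxygen with the double bond in the reactant to offset part of this gain. The forecaster concluded that the isopropoxy member would have the lower barrier, and it guessed a size for the gap as well.

The setting, unless another is named: electronic energy, ωB97M-V/def2-TZVP//B3LYP-D3(BJ)/def2-SVP, the gas phase, with a barrier measured from the reactant at its lowest located minimum. The blind forecast that the isopropoxy member would have the lower barrier holds: the barrier in electronic energy above the reactant at its lowest located minimum at ωB97M-V/def2-TZVP//B3LYP-D3(BJ)/def2-SVP in the gas phase for the isopropoxy member, 13.1 kcal/mol, is lower than that for the cyclopentyl member, 19.0 kcal/mol. As for the size of the gap, the blind forecast of 3.0 kcal/mol for the gap by which the isopropoxy member would lie below the other, both barriers taken in electronic energy above the reactant at its lowest located minimum at ωB97M-V/def2-TZVP//B3LYP-D3(BJ)/def2-SVP in the gas phase, came out 2.9 kcal/mol too small. The barrier in electronic energy above the reactant at its lowest located minimum at ωB97M-V/def2-TZVP//B3LYP-D3(BJ)/def2-SVP in the gas phase of the cyclopentyl member lies 5.9 kcal/mol above that of the isopropoxy member. A second pair of barriers stands beside these: the barrier in electronic energy above the reactant at its lowest located minimum at B3LYP-D3(BJ)/def2-SVP in the gas phase for the cyclopentyl member, 15.0 kcal/mol, is higher than that for the isopropoxy member, 9.3 kcal/mol.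

Let us now look at the two transition states. The varied group stands on C2, and the bond to look at next is N6-C2. In the optimised structures, N6-C2 at the transition state of the cyclopentyl member, 2.52 Å, is shorter than that bond at the transition state of the isopropoxy member, 2.71 Å. By bond order is meant the Wiberg bond order in the IAO basis, at B3LYP-D3(BJ)/def2-SVP. The share of its change in bond order that N6-C2 has made at the transition state of the isopropoxy member, 9%, is smaller than that at the transition state of the cyclopentyl member, 16%.

Then comes O1-C9, the bond that breaks. Here the two members are about the same in the O1-C9 distance and the share of its change in bond order that O1-C9 has made, all at the transition state. Within each member, at the transition state of the cyclopentyl member, O1-C9 is further along than N6-C2, and at the transition state of the isopropoxy member, O1-C9 is further along than N6-C2. On the position along the path, the transition state is early in both members. At the far end of the step, the reaction energy in electronic energy between the reactant and the product, each at its lowest located minimum at ωB97M-V/def2-TZVP//B3LYP-D3(BJ)/def2-SVP in the gas phase for the isopropoxy member, -23.0 kcal/mol, is higher than that for the cyclopentyl member, -27.0 kcal/mol.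

And the N6-C2 distance at the transition state: how does it go with the barrier in this pair?

In this pair the lower barrier in electronic energy above the reactant at its lowest located minimum at ωB97M-V/def2-TZVP//B3LYP-D3(BJ)/def2-SVP in the gas phase goes with the longer N6-C2 distance at the transition state.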